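The forecaster could see the drawn structures, the list of bonds that change, the level and the medium. It could see no energy, no length and no bond order of the calculation.

What do the drawings show? Partner A is `[CH2:9]=[O+:1][O-:5]`, which bears O1, O5 and C9, and partner B is `O=C1CCC[CH:6]=[C:8]1Cl`, which bears C6 and C8. The whole reaction is `[CH2:9]=[O+:1][O-:5].O=C1CCC[CH:6]=[C:8]1Cl>>O=C1CCC[C@@H:6]2[CH2:9][O:1][O:5][C@:8]12Cl`. C9 is a methylene end, O1 bears the formal positive charge and O5 the formal negative one. In the other molecule C6 and C8 are joined by a double bond inside a six-membered ring, and C8 carries the chlorine atom and stands next to the carbonyl carbon. C9-C6 forms and O5-C8 forms, so a five-membered ring with two neighbouring oxygen atoms closes onto the six-membered ring. The shape asked about is exo.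

How high did the forecaster think the barrier would be? The forecaster reasoned that the three-atom unit is a very reactive dipole with its occupied frontier density mostly on O5 and its electrophilic end at C9. It thought that the alkene is electron-poor, with C6 as its electrophilic site. In the forecaster's view the pairing of C9 with C6 and of O5 with C8 should give imperfect electronic complementarity. It also expected the chlorine atom and the neighbouring carbonyl group to stand in the way of the approach to C8. The barrier should therefore lie above what such dipoles show with simple alkenes, yet the forecaster expected the reactivity of both molecules to keep it in bounds.

What did it think of the geometry? The forecaster expected both new bonds to be long at the saddle point. It reasoned that carbon-carbon bonds form over a longer distance, so C9-C6 should be the longer of the two. The transition state was expected to be central on the path.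

Now the calculation, beginning with the geometry. The optimised saddle point has C9-C6 measuring 2.30 Å at the transition state. On this distance, the forecast of 2.28 Å for C9-C6 was 0.02 Å too short, which counts as a hit. For reference, the same contact ends as C9-C6 measuring 1.55 Å at the product end of the path.

What of the oxygen end? Here the structure shows O5-C8 measuring 2.47 Å at the transition state. The forecast of 2.12 Å for O5-C8 was 0.35 Å too short. The guess that C9-C6 would be the longer of the two new bonds at the saddle point does not hold: O5-C8 is the longer. In the closed ring the calculation finds O5-C8 measuring 1.39 Å at the product end of the path.

How far have the bonds come at that point? A word on the terms: by bond order is meant the Wiberg bond order in the IAO basis, by charge the IAO charge, at B3LYP-D3(BJ)/def2-SVP. In these terms C9-C6 has made 27% of its change in bond order at the transition state, and O5-C8 has made 14% of its change in bond order. The two bonds that give up order stand at C9-O1 with a bond order of 1.39 and C6-C8 with a bond order of 1.56. Over both new bonds, the two forming bonds have made 20% of their change in bond order on average. As to where the saddle point lies, the blind forecast that the transition state would be central does not hold: the transition state is early.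

How does the path run? The path has a single stage, and along the path C9-C6 changes before O5-C8.

How much charge passes between the two molecules? According to the computed charges, partner A has taken up 0.06 e of charge at the transition state.

What remains is the energy. The convention comes beforehand: barriers are counted from the complex of the two partners; unless something else is named they are given in electronic energy, in the gas phase, at ωB97M-V/def2-TZVP//B3LYP-D3(BJ)/def2-SVP. Between its two ends the step has a reaction energy in electronic energy between the minima at the two ends of the path at ωB97M-V/def2-TZVP//B3LYP-D3(BJ)/def2-SVP in the gas phase that comes to -60.1 kcal/mol. Counted from another starting point, the 5.8 kcal/mol of electronic energy to distort partner A, the 3.5 kcal/mol of electronic energy to distort partner B and the electronic interaction energy of -14.9 kcal/mol between them add up to the barrier of -5.6 kcal/mol in electronic energy above the separated molecules at B3LYP-D3(BJ)/def2-SVP in the gas phase. The climb itself comes out as a barrier of 4.4 kcal/mol in electronic energy above the complex of the two partners at ωB97M-V/def2-TZVP//B3LYP-D3(BJ)/def2-SVP in the gas phase. Against this value, the blind forecast of 13.0 kcal/mol for the barrier in electronic energy above the complex of the two partners at ωB97M-V/def2-TZVP//B3LYP-D3(BJ)/def2-SVP in the gas phase was 8.6 kcal/mol too high.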